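`COc1cccc([N:6]=[N+:1]=[N-:7])c1.C[C:4]#[CH:5]`

Notes for later. On the azide side, N6 carries the aryl ring, a benzene ring with a methoxy group meta to the azide, while N1 in the middle of the chain has the formal plus charge and the end atom N7 the formal minus charge. On the alkyne side, which is propyne, C4 carries the methyl group and C5 the terminal hydrogen. Drawn out with its labels, the step is `COc1cccc([N:6]=[N+:1]=[N-:7])c1.C[C:4]#[CH:5]>>COc1cccc(-[n:6]2[n:1][n:7][c:4](C)[cH:5]2)c1`.

The step drawn here, read from left to right, is a 1,3-dipolar cycloaddition of an azide to an alkyne.

The left side has two molecules, the aryl azide and propyne. The right side has one, a triazole bearing the aryl group and the methyl group, and every atom of both reactants is in it. Two bonds are new on the product side: N6-C5 and N7-C4. The nitrogen bearing the aryl ring is now bonded to the alkyne carbon with the hydrogen, and the end nitrogen is bonded to the carbon with the methyl group. The new bonds close a five-membered ring of three nitrogens and two carbons. Nothing is drawn as breaking outright. The alkyne's triple bond is gone as a triple bond, and its two carbons are neighbours in the new ring, C5 keeping its hydrogen as a ring hydrogen. The product is drawn neutral at every atom.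

Both reaction energies are differences between the separate, relaxed molecules of the two sides, product side less reactant side; a single level serves throughout, B3LYP-D3(BJ)/def2-SVP in the gas phase, for geometries and harmonic frequencies too; in this class two molecules become one. For this step the calculation gives a reaction energy of -70.7 kcal/mol in electronic energy and of -65.8 kcal/mol with zero-point energy: its correction is +4.9 kcal/mol. The correction is a change in zero-point energy, the energy that every vibration keeps even at absolute zero: where two molecules join, part of their translation and rotation turns into new vibrations, which add to the product side's zero-point energy. Taking every class together, over 22,029 computed steps in which two molecules become one, none larger than 28 non-hydrogen atoms, the correction has a median of +4.5 kcal/mol, and four in five lie between +3.4 kcal/mol and +5.6 kcal/mol; for a step whose class is not counted, that gives: electronic reaction energy plus 4.5 kcal/mol, margin 1.1 kcal/mol. That margin comes from the classes counted, most of them cycloadditions, and holds less often outside them. Among 427 counted steps of this class the median correction is +4.9 kcal/mol; +4.3 kcal/mol to +5.3 kcal/mol holds four in five; this step's own correction lies inside that range. With the class known, add 4.9 kcal/mol to a further step's electronic reaction energy to get the one with zero-point energy, with a margin of 0.6 kcal/mol, as far as that range reaches from the median; neither margin says how accurate a reaction energy is at this level: each measures the spread of the correction. On this step, by the count of molecules alone, -70.7 kcal/mol plus 4.5 kcal/mol gives -66.2 kcal/mol, 0.4 kcal/mol from the computed -65.8 kcal/mol: inside the count's margin of 1.1 kcal/mol. The class's rule on this step: -70.7 kcal/mol plus 4.9 kcal/mol gives -65.8 kcal/mol, which is the computed value to the tenth; on this step the class's rule is the closer of the two.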